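Start with what the drawing alone allows. One partner is ethane, `C[CH3:2]`: C2 is a primary carbon that carries a methyl group and the hydrogen H2. The other partner is `C[C-:3]=[N+:8]=[N:6]N`. Its C3 bears a methyl group and a formal negative charge, the central N8 a formal positive charge, and the terminal N6 carries an amino group. C3, N8 and N6 lie in a row, each drawn with a double bond to the next.

What must happen to reach `C/[C:3](=[N:8]/[NH:6]N)[CH2:2]C`? C2-C3 forms, N6-H2 forms, and C2-H2 breaks. N6-N8 drops to a single bond. In the product C3 holds both its methyl group and the incoming ethyl group, and N6 holds the former H2 beside its amino group. All of this is written as one step, with one saddle point between the separated partners and the product.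

A sceptic now wants to know what a barrier for this step means before hearing any value. Which energy, which medium, which starting point? Throughout, energies are given in electronic energy at B3LYP-D3(BJ)/def2-SVP in the gas phase, unless something else is named, and a barrier is counted from the separated molecules. The saddle point and the minima on both sides were optimised at that level, and every other level is a single point on those geometries.

How high is the saddle point, and what does each of the other levels say? According to the calculations, on the geometries optimised at B3LYP-D3(BJ)/def2-SVP, the saddle point's and those of the minima on both sides, the barrier in electronic energy above the separated molecules in the gas phase comes to 34.8 kcal/mol at B3LYP-D3(BJ)/def2-SVP, 39.8 kcal/mol at B3LYP/def2-SVP, 39.0 kcal/mol at M06-2X/def2-TZVP and 37.4 kcal/mol at ωB97M-V/def2-TZVP.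

The two entries that share functional and basis set raise the next question: what does the dispersion term alone do here? The comparison of the two shows that at B3LYP-D3(BJ)/def2-SVP, in electronic energy, the D3(BJ) dispersion term lowers the barrier, counted from the separated molecules, by 4.9 kcal/mol.

Then the shifts against the level of the geometry, taken in the same order of levels. For the first of the two triple-zeta levels, in electronic energy in the gas phase, the change from B3LYP-D3(BJ)/def2-SVP to M06-2X/def2-TZVP//B3LYP-D3(BJ)/def2-SVP raises the barrier, counted from the separated molecules, by 4.2 kcal/mol. For the second, in electronic energy in the gas phase, the change from B3LYP-D3(BJ)/def2-SVP to ωB97M-V/def2-TZVP//B3LYP-D3(BJ)/def2-SVP raises the barrier, counted from the separated molecules, by 2.5 kcal/mol.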